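I start with the reacting atoms in `[CH:2]#[N+:4][CH2-:6].C[C:5](C1CCC1)=[CH2:7]>>C[C@@:5]1(C2CCC2)[CH2:6][N:4]=[CH:2][CH2:7]1`. C2 is a terminal carbon with one hydrogen on it, and it is bonded to N4, which bears the formal positive charge. C6 is the other neighbour of N4. It is a methylene end with the formal negative charge. On the alkene, C7 is a bare methylene end. C5 carries a methyl group and a cyclobutyl group. Both groups stay on C5 in the product. Now I pair the ends. C2-C7 forms. C6-C5 forms. C7-C5 drops to a single bond, and C2-N4 drops from a triple to a double bond. The product carries a ring of five atoms, with the methyl group and the cyclobutyl group on one ring carbon.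

As drawn, from left to right, this step is a 1,3-dipolar cycloaddition of a nitrile ylide to an alkene.

Now the energy. What is the barrier of this step? Is it one number or several? If I change the kind of energy, which way does the number go, and by how much? What does the standard state do to it? I settle the convention before I touch any of this. The setting, unless another is named: electronic energy, ωB97M-V/def2-TZVP//B3LYP-D3(BJ)/def2-SVP, the gas phase, with a barrier measured from the separated molecules.

On that footing the saddle point stands at a barrier of 10.7 kcal/mol above the separated molecules, in electronic energy at ωB97M-V/def2-TZVP//B3LYP-D3(BJ)/def2-SVP in the gas phase. That is my starting value. I take the other kinds one at a time.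

Zero-point energy comes in next. With it I write a barrier of 12.0 kcal/mol above the separated molecules, in electronic energy with zero-point energy at ωB97M-V/def2-TZVP//B3LYP-D3(BJ)/def2-SVP in the gas phase. At B3LYP-D3(BJ)/def2-SVP in the gas phase, electronic energy with zero-point energy in place of electronic energy raises the barrier, counted from the separated molecules, by 1.3 kcal/mol.

Enthalpy is my next stop. Here the climb comes out as a barrier of 11.4 kcal/mol above the separated molecules, in enthalpy at ωB97M-V/def2-TZVP//B3LYP-D3(BJ)/def2-SVP in the gas phase. At B3LYP-D3(BJ)/def2-SVP in the gas phase, enthalpy in place of electronic energy moves the barrier, counted from the separated molecules, by 0.7 kcal/mol: the two values count as about the same.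

Now free energy. The free energy of activation is the difference in Gibbs free energy between the saddle point and the separated reactants, at a given temperature and standard state. I take the harmonic form, and the climb stands at a barrier of 23.9 kcal/mol above the separated molecules, in free energy (harmonic, 1 atm) at ωB97M-V/def2-TZVP//B3LYP-D3(BJ)/def2-SVP in the gas phase. At B3LYP-D3(BJ)/def2-SVP in the gas phase, free energy (harmonic, 1 atm) in place of electronic energy raises the barrier, counted from the separated molecules, by 13.2 kcal/mol.

Then I turn to the low modes. With the treatment after Grimme I write a barrier of 24.2 kcal/mol above the separated molecules, in free energy (low modes after Grimme, 1 atm) at ωB97M-V/def2-TZVP//B3LYP-D3(BJ)/def2-SVP in the gas phase.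

The standard state is my last switch. In the harmonic form I now have a barrier of 22.0 kcal/mol above the separated molecules, in free energy (harmonic, 1 M) at ωB97M-V/def2-TZVP//B3LYP-D3(BJ)/def2-SVP in the gas phase. With the low modes after Grimme I have a barrier of 22.3 kcal/mol above the separated molecules, in free energy (low modes after Grimme, 1 M) at ωB97M-V/def2-TZVP//B3LYP-D3(BJ)/def2-SVP in the gas phase. At B3LYP-D3(BJ)/def2-SVP in the gas phase, free energy (low modes after Grimme, 1 M) in place of electronic energy raises the barrier, counted from the separated molecules, by 11.6 kcal/mol.

All of these belong to one and the same saddle point. Where does the step lead?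

The path gives a reaction energy that comes to -63.9 kcal/mol between the minima at the two ends of the path, in electronic energy at B3LYP-D3(BJ)/def2-SVP in the gas phase. The step has a reaction energy that comes to -71.2 kcal/mol between the minima at the two ends of the path, in electronic energy at ωB97M-V/def2-TZVP//B3LYP-D3(BJ)/def2-SVP in the gas phase.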